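The question is how high the barrier is for the step `c1ccc(OC)c(OC)c1/[CH:3]=[CH:8]/C(c1occc1)=O.C1[CH:2]=[CH:5][CH:9]=[CH:7]1>>[C@@H:8]1(C(c2occc2)=O)[C@H:3]([C@H:7]2C[C@@H:2]1[CH:5]=[CH:9]2)c1cccc(OC)c1OC`, and how long C3-C7 and C8-C2 are at the transition state.

The forecaster thought that the cyclopentadiene would act as the electron-rich partner and the alkene of the substrate as its counterpart. The forecaster saw the structures, the changing bonds, the method and the questions, but no number. It reasoned that the two new bonds should form in one step but at unequal pace. The forecaster argued that the ketone carrying the furan ring would polarise the alkene. C3 should then be the electrophilic end with the largest coefficient in the lowest empty orbital, so C7 should bond to C3 ahead of the C8-C2 bond. The forecaster judged that the size of the aryl group on C3 and its donation of electron density into the enone would moderate this difference. It concluded that C3-C7 would be clearly the shorter of the two forming bonds.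

For the barrier the forecaster reasoned that attraction between the large substrate and the diene in the gas phase would be partly lost at the saddle point. The substituents on both alkene carbons and the lost conjugation with the aryl ring and the carbonyl should add to the barrier. The forecaster reasoned that the reactivity of the cyclopentadiene and the activation by the ketone would pull the other way.

The drawing shows a Diels-Alder reaction. Both geometries and energies are those of the neural network potential OrbMol v2. The potential was trained to match ωB97M-V/def2-TZVPD. A small network trained on similar steps at the potential's target DFT level corrected both geometries and energies. Barriers are counted from the two partners' complex, as gas-phase electronic energy.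

Take the bond joining C3 to C7. The calculated transition state has C3-C7 of length 2.09 Å in the transition state. The guess of 2.15 Å for C3-C7 is 0.06 Å longer than the calculated value. For the other new bond, the optimised structure has C8-C2 measuring 2.30 Å in the transition structure. The guess of 2.43 Å for C8-C2 is 0.13 Å longer than the calculated value. For comparison, the calculation shows C3-C7 measuring 1.57 Å at the product end of the path and C8-C2 at 1.57 Å at the path's product end.

How far have the bonds changed at the saddle point? GFN2-xTB yielded the Wiberg bond orders and the charges. The new bonds appear as C3-C7 with a bond order of 0.38 in the transition structure and C8-C2 with a bond order of 0.27. As drawn, C3-C8 drops to a single bond, C7-C9 and C5-C2 drop to single bonds, and C9-C5 turns into a double bond. The calculation places C3-C8 with a bond order of 1.40; in the ring of the cyclopentadiene it places C7-C9 with a bond order of 1.42. The same ring contains C9-C5 with a bond order of 1.41 and C5-C2 with a bond order of 1.48.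

Now the energies. The step as a whole has a -19.6 kcal/mol reaction energy, between the minima at either end. The remaining question is the height of the step, and here the computation shows an activation barrier of 18.1 kcal/mol. The blind guess of 19.0 kcal/mol for the barrier lies 0.9 kcal/mol over the calculated value. Just one starting arrangement and conformer of the partners was followed. The carbonyl group on the alkene lies under the diene (endo), and the other approach is not told here.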